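Notes to self on one saddle point and its several barriers. Bonds to track in `FC(F)(F)c1cccc(C[C:9]#[CH:7])c1.C[B:4](Cl)[Cl:5]>>C[B:4](Cl)/[CH:7]=[C:9](/Cc1cccc(C(F)(F)F)c1)[Cl:5]`: C7-B4 forms, C9-Cl5 forms, B4-Cl5 breaks, and C7-C9 is a triple bond on the left and a double bond on the right. The step drawn here, read from left to right, is a haloboration of an alkyne, boron and the halogen adding to one side over four centres. Reading the drawing: C7 is the end carbon of the triple bond and carries its hydrogen, while C9 carries the methylene group that links to the benzene ring, which also holds the trifluoromethyl group. B4 starts with a methyl group and two chlorines, and Cl5 is one of those chlorines. On the right, B4 keeps its methyl group and the other chlorine, and Cl5 is bonded to C9.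

How high is the climb to the saddle point of this step? And when somebody quotes "the barrier", which number is that: which kind of energy, counted from where?

For the energies, energies are given in electronic energy at ωB97M-V/def2-TZVP//B3LYP-D3(BJ)/def2-SVP in the gas phase and a barrier is counted from the separated molecules, unless something else is named. Start with the bare electronic number: the calculation has a barrier that comes to 14.3 kcal/mol in electronic energy above the separated molecules at ωB97M-V/def2-TZVP//B3LYP-D3(BJ)/def2-SVP in the gas phase. Zero-point energy is the next rung, and there the step has a barrier that comes to 15.0 kcal/mol in electronic energy with zero-point energy above the separated molecules at ωB97M-V/def2-TZVP//B3LYP-D3(BJ)/def2-SVP in the gas phase. Enthalpy is the rung after that, with a barrier that comes to 14.4 kcal/mol in enthalpy above the separated molecules at ωB97M-V/def2-TZVP//B3LYP-D3(BJ)/def2-SVP in the gas phase. Free energy then gives a barrier that comes to 28.4 kcal/mol in free energy (harmonic, 1 atm) above the separated molecules at ωB97M-V/def2-TZVP//B3LYP-D3(BJ)/def2-SVP in the gas phase.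

The next treatment changes one thing in the vibrations: each vibration's entropy lies between that of a harmonic oscillator and that of a free rotor, the softer the vibration the closer to the rotor, and every other vibrational term stays harmonic. That treatment gives a barrier that comes to 29.4 kcal/mol in free energy (low modes after Grimme, 1 atm) above the separated molecules at ωB97M-V/def2-TZVP//B3LYP-D3(BJ)/def2-SVP in the gas phase. The standard state is the last thing to switch. In the harmonic treatment the switch leaves a barrier that comes to 26.6 kcal/mol in free energy (harmonic, 1 M) above the separated molecules at ωB97M-V/def2-TZVP//B3LYP-D3(BJ)/def2-SVP in the gas phase. With low modes after Grimme it leaves a barrier that comes to 27.5 kcal/mol in free energy (low modes after Grimme, 1 M) above the separated molecules at ωB97M-V/def2-TZVP//B3LYP-D3(BJ)/def2-SVP in the gas phase.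

Now the zero. Every barrier so far starts from the two molecules apart. Where else can the count start? In electronic energy the calculation has a barrier that comes to 20.9 kcal/mol in electronic energy above the complex of the two partners at ωB97M-V/def2-TZVP//B3LYP-D3(BJ)/def2-SVP in the gas phase. The harmonic free energy gives a barrier that comes to 22.2 kcal/mol in free energy (harmonic, 1 M) above the complex of the two partners at ωB97M-V/def2-TZVP//B3LYP-D3(BJ)/def2-SVP in the gas phase. Counted from the complex of the two partners the barrier in electronic energy at B3LYP-D3(BJ)/def2-SVP in the gas phase is 10.0 kcal/mol higher than counted from the separated molecules. Keep basis-set superposition in mind: with a double-zeta basis, partners that sit close use each other's basis functions, so the complex and the saddle point both come out a few kcal/mol too low relative to the separated molecules.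

Last, where the step leads. The step has a -11.3 kcal/mol reaction energy in electronic energy between the minima at the two ends of the path at ωB97M-V/def2-TZVP//B3LYP-D3(BJ)/def2-SVP in the gas phase. The path also has a -11.9 kcal/mol reaction energy in electronic energy between the minima at the two ends of the path at B3LYP-D3(BJ)/def2-SVP in the gas phase.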